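Let us start with what is on the board: `c1ccc([C:6]#[N+:1][CH2-:5])cc1` on the left and the alkyne `Fc1ccc([C:2]#[CH:3])cc1` on the right. In the first molecule a phenyl ring sits on C6, N1 carries the formal plus charge, and C5 at the other end is a methylene carbon with the formal minus charge. In the alkyne, C3 is the terminal carbon and bears a hydrogen, while C2 bears the 4-fluorophenyl ring. So one carbon of the triple bond has a group on it and the other has just its hydrogen. On the first molecule the phenyl ring also stands directly on a reacting atom, and C5 has its two hydrogens and nothing else.

Now we write the whole change: `c1ccc([C:6]#[N+:1][CH2-:5])cc1.Fc1ccc([C:2]#[CH:3])cc1>>Fc1ccc([C:2]2=[CH:3][C:6](c3ccccc3)=[N:1][CH2:5]2)cc1`. Two bonds form, C6-C3 and C5-C2, and none is drawn as breaking. C3-C2 and C6-N1, drawn triple on the left, are drawn double on the right. The product `Fc1ccc([C:2]2=[CH:3][C:6](c3ccccc3)=[N:1][CH2:5]2)cc1` has a new five-membered ring. Walking round it we meet C2, C3, C6, N1 and C5, with the phenyl ring on C6 and the 4-fluorophenyl ring on C2.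

All four members share this change, and all four start from the same partner, `[CH2-][N+]#Cc1ccccc1`. What differs is the group on C2, and that group is bonded directly to an atom that takes up a new bond. Beside the 4-fluorophenyl member we have `[CH:3]#[C:2]c1cccs1` for the 2-thienyl member, `[CH:3]#[C:2]c1ccccn1` for the 2-pyridyl member and `[CH:3]#[C:2]C(C)C` for the isopropyl member. Three of the groups reach C2 through a ring carbon. The isopropyl group reaches C2 through a saturated carbon that bears two methyl groups and a hydrogen. Let us sort the rings as well. The 2-thienyl ring has five ring atoms and the other two rings have six. The sulfur of the 2-thienyl group and the nitrogen of the 2-pyridyl group each stand right next to the ring carbon that carries the triple bond. The fluorine of the 4-fluorophenyl group stands on the ring carbon opposite that one.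

What would one expect from these drawings alone? The forecaster reasoned that the partner with C5 was a strongly nucleophilic dipole. The forecaster argued that the barrier would therefore depend chiefly on how low the empty orbital of the alkyne sat. It expected that a group conjugating with the triple bond and pulling electron density would lower the barrier. The forecaster judged that the 2-pyridyl ring would give the lowest barrier, since its ring nitrogen would draw density out of the alkyne. It thought that the 2-thienyl ring would come next, since it should accept electrons more easily than a benzene ring. The forecaster reasoned that the 4-fluorophenyl ring would come third, as a normal aryl group with a mild pull from its fluorine. The forecaster expected that the isopropyl group would give the highest barrier, since it would offer neither conjugation nor withdrawal.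

So how high are the barriers? Unless something else is named, an energy here is an electronic energy at ωB97M-V/def2-TZVP on geometries from B3LYP-D3(BJ)/def2-SVP in the gas phase and a barrier is counted from the separated molecules. The blind forecast that the barriers would rise in the order the 2-pyridyl member, the 2-thienyl member, the 4-fluorophenyl member and the isopropyl member holds as far as the calculation tells them apart: in rising order of the barrier in electronic energy above the separated molecules at ωB97M-V/def2-TZVP//B3LYP-D3(BJ)/def2-SVP in the gas phase: the 2-pyridyl member, 6.1 kcal/mol; the 4-fluorophenyl member, 8.6 kcal/mol, and the 2-thienyl member, 8.7 kcal/mol, about the same; the isopropyl member, 9.9 kcal/mol. The calculation gives a range of 3.8 kcal/mol between the lowest and the highest value of the barrier in electronic energy above the separated molecules at ωB97M-V/def2-TZVP//B3LYP-D3(BJ)/def2-SVP in the gas phase in the series.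

Now we turn to the energy of the whole change, from the two molecules on the left to the ring on the right. In rising order of the reaction energy in electronic energy between the separate, relaxed molecules of the two sides at ωB97M-V/def2-TZVP//B3LYP-D3(BJ)/def2-SVP in the gas phase: the 2-pyridyl member, -100.2 kcal/mol; the 2-thienyl member, -98.2 kcal/mol; the 4-fluorophenyl member, -96.8 kcal/mol, and the isopropyl member, -96.2 kcal/mol, about the same. Does the reaction energy go along with the barrier here? Among the four members, in every pair that differs in both, the lower barrier in electronic energy above the separated molecules at ωB97M-V/def2-TZVP//B3LYP-D3(BJ)/def2-SVP in the gas phase goes with the lower reaction energy between the separate, relaxed molecules of the two sides; in one further pair the barrier differs though the reaction energy does not.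

Then we come to one of the forming bonds at the transition state, C6-C3. In rising order of the length of C6-C3 at the transition state: the 2-thienyl member, 2.33 Å, and the 4-fluorophenyl member, 2.34 Å, and the 2-pyridyl member, 2.35 Å, about the same; the isopropyl member, 2.45 Å.

How evenly do the two new bonds come on? We need our terms for that: the charges are IAO charges and the bond orders are of Wiberg's kind, in the IAO basis, at B3LYP-D3(BJ)/def2-SVP. In rising order of the synchronicity at the transition state: the 2-pyridyl member, 0.78, and the 2-thienyl member, 0.83, and the 4-fluorophenyl member, 0.83, about the same; the isopropyl member, 0.97. The isopropyl member has a fact of its own to add: at the transition state of the isopropyl member, C5-C2 and C6-C3 are about equally far along.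

And how far have the new bonds come? The two forming bonds have made 17% of their change in bond order on average at the transition state of the 2-pyridyl member, and the two forming bonds have made 18% of their change in bond order on average at the transition state of the 2-thienyl member. For the remaining pair, the two forming bonds have made 19% of their change in bond order on average at the transition state of the 4-fluorophenyl member, and the two forming bonds have made 19% of their change in bond order on average at the transition state of the isopropyl member. The transition state is early in all four members.

That leaves the charges on the reacting carbons, which we can set out member by member, beginning with the terminal carbon of the alkyne. In rising order of the charge on C3 at the transition state: the isopropyl member, -0.25 e; the 4-fluorophenyl member, -0.22 e, and the 2-pyridyl member, -0.21 e, and the 2-thienyl member, -0.21 e, about the same. On the board go C5 with a charge of -0.23 e at the transition state of the 2-pyridyl member, C6 with a charge of 0.04 e and C2 with a charge of -0.07 e. Beside these we write C5 with a charge of -0.23 e at the transition state of the 2-thienyl member, C6 with a charge of 0.05 e and C2 with a charge of -0.08 e. The third column holds C5 with a charge of -0.24 e at the transition state of the 4-fluorophenyl member, C6 with a charge of 0.05 e and C2 with a charge of -0.07 e. The fourth column holds C5 with a charge of -0.25 e at the transition state of the isopropyl member, C6 with a charge of 0.03 e and C2 with a charge of -0.07 e.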